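The bonds at stake can be read from the reaction as drawn, `C[C-:9]([CH:6]=[CH2:7])[N+:1](c1ccc([N+](=O)[O-])cc1)=[CH2:4]>>C[C:9]1=[CH:6][CH2:7][CH2:4][N:1]1c1ccc([N+](=O)[O-])cc1`: C4-C7 forms, and no bond breaks outright. C9-C6 rises to a double bond. C6-C7 drops to a single bond, and N1-C4 drops to a single bond. In the reactant, C9 carries the formal negative charge and N1 the formal positive charge; N1 is doubly bonded to C4, while C9 bears a methyl group and the vinyl group made of C6 and C7. C7 is the vinyl terminus and C4 the methylene end on nitrogen, so joining them links the two ends of the chain. The product, `CC1=CCCN1c1ccc([N+](=O)[O-])cc1`, has a five-membered ring, with the nitrophenyl group on its nitrogen. As drawn, from left to right, this step is a 1,5-electrocyclisation of a C-vinyl azomethine ylide.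

How high is the saddle point between these two structures? And how far does that number depend on the kind of energy counted, on the level of theory and on the medium? Unless something else is named, barriers are counted from the reactant at its lowest located minimum and given in electronic energy, in the gas phase, at ωB97M-V/def2-TZVP//B3LYP-D3(BJ)/def2-SVP. On that footing the calculation gives a 9.4 kcal/mol barrier in electronic energy above the reactant at its lowest located minimum at ωB97M-V/def2-TZVP//B3LYP-D3(BJ)/def2-SVP in the gas phase.

The first correction yields a 9.5 kcal/mol barrier in electronic energy with zero-point energy above the reactant at its lowest located minimum at ωB97M-V/def2-TZVP//B3LYP-D3(BJ)/def2-SVP in the gas phase. The enthalpy of activation is the difference in enthalpy between the saddle point and the reactant minimum, each electronic energy being corrected for zero-point and thermal energy. This step has an 8.8 kcal/mol barrier in enthalpy above the reactant at its lowest located minimum at ωB97M-V/def2-TZVP//B3LYP-D3(BJ)/def2-SVP in the gas phase. As a shift, at B3LYP-D3(BJ)/def2-SVP in the gas phase, enthalpy in place of electronic energy moves the barrier, counted from the reactant at its lowest located minimum, by 0.6 kcal/mol: the two values count as about the same. Free energy comes next, with a 10.6 kcal/mol barrier in free energy (harmonic, 1 atm) above the reactant at its lowest located minimum at ωB97M-V/def2-TZVP//B3LYP-D3(BJ)/def2-SVP in the gas phase. As a shift, at B3LYP-D3(BJ)/def2-SVP in the gas phase, free energy (harmonic, 1 atm) in place of electronic energy raises the barrier, counted from the reactant at its lowest located minimum, by 1.2 kcal/mol. A different treatment of the low modes yields a 10.1 kcal/mol barrier in free energy (low modes after Grimme, 1 atm) above the reactant at its lowest located minimum at ωB97M-V/def2-TZVP//B3LYP-D3(BJ)/def2-SVP in the gas phase. The standard state is the final choice among the kinds of energy, and it gives a 10.6 kcal/mol barrier in free energy (harmonic, 1 M) above the reactant at its lowest located minimum at ωB97M-V/def2-TZVP//B3LYP-D3(BJ)/def2-SVP in the gas phase and a 10.1 kcal/mol barrier in free energy (low modes after Grimme, 1 M) above the reactant at its lowest located minimum at ωB97M-V/def2-TZVP//B3LYP-D3(BJ)/def2-SVP in the gas phase.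

The geometries can also be kept while the level of theory changes. One set of structures, the saddle point and the minima on both sides as optimised at B3LYP-D3(BJ)/def2-SVP, gives a barrier in electronic energy above the reactant at its lowest located minimum in the gas phase of 10.3 kcal/mol at B3LYP-D3(BJ)/def2-SVP, 9.5 kcal/mol at B3LYP/6-31G(d), 10.4 kcal/mol at M06-2X/6-311+G(d,p), 9.5 kcal/mol at PBE0-D3(BJ)/def2-SVP and 9.4 kcal/mol at ωB97M-V/def2-TZVP. Each change can be read as a shift against the level of the geometries. For the first comparison, in electronic energy in the gas phase, the change from B3LYP-D3(BJ)/def2-SVP to B3LYP/6-31G(d)//B3LYP-D3(BJ)/def2-SVP moves the barrier, counted from the reactant at its lowest located minimum, by 0.8 kcal/mol: the two values count as about the same. For the second, in electronic energy in the gas phase, the change from B3LYP-D3(BJ)/def2-SVP to M06-2X/6-311+G(d,p)//B3LYP-D3(BJ)/def2-SVP moves the barrier, counted from the reactant at its lowest located minimum, by 0.1 kcal/mol: the two values count as about the same. For the third, in electronic energy in the gas phase, the change from B3LYP-D3(BJ)/def2-SVP to PBE0-D3(BJ)/def2-SVP//B3LYP-D3(BJ)/def2-SVP moves the barrier, counted from the reactant at its lowest located minimum, by 0.8 kcal/mol: the two values count as about the same.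

The medium comes last, in four variants. For the first, going from the gas phase to a conductor-like polarizable continuum model of acetonitrile at B3LYP-D3(BJ)/def2-SVP, in electronic energy, moves the barrier, counted from the reactant at its lowest located minimum, by 0.1 kcal/mol: the two values count as about the same. In the same way, going from the gas phase to the SMD (solvation model based on density) continuum model of acetonitrile at B3LYP-D3(BJ)/def2-SVP, in electronic energy, moves the barrier, counted from the reactant at its lowest located minimum, by 0.1 kcal/mol: the two values count as about the same. For the other solvent, going from the gas phase to a conductor-like polarizable continuum model of toluene at B3LYP-D3(BJ)/def2-SVP, in electronic energy, moves the barrier, counted from the reactant at its lowest located minimum, by 0.1 kcal/mol: the two values count as about the same. Likewise, going from the gas phase to the SMD (solvation model based on density) continuum model of toluene at B3LYP-D3(BJ)/def2-SVP, in electronic energy, moves the barrier, counted from the reactant at its lowest located minimum, by 0.1 kcal/mol: the two values count as about the same.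

Where does the step lead? The path ends with a -55.5 kcal/mol reaction energy in electronic energy between the minima at the two ends of the path at ωB97M-V/def2-TZVP//B3LYP-D3(BJ)/def2-SVP in the gas phase. The step shows a -50.8 kcal/mol reaction energy in electronic energy between the minima at the two ends of the path at B3LYP-D3(BJ)/def2-SVP in the gas phase.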